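The bonds to be made and broken are named by the atom labels of the reaction as drawn, `COC(=O)[N-:8][N+:3](C)=[CH2:5].O=C[CH:2]=[CH2:1]>>COC(=O)[N:8]1[N:3](C)[CH2:5][CH2:1][C@@H:2]1C=O`. The step drawn here, read from left to right, is a 1,3-dipolar cycloaddition of an azomethine imine to an alkene. The azomethine imine, `COC(=O)[N-:8][N+:3](C)=[CH2:5]`, is a chain of C5, N3 and N8: C5 is a methylene carbon joined by a double bond to N3, N3 bears a methyl group and the formal positive charge, and N8 carries the formal negative charge and a methoxycarbonyl group. The alkene, `O=C[CH:2]=[CH2:1]`, has a terminal methylene carbon, C1, joined by a double bond to C2, and C2 bears a formyl group and one hydrogen. Two bonds form: C5-C1 joins the methylene end of the azomethine imine to the methylene end of the alkene, and N8-C2 joins the negatively charged nitrogen to the formyl-bearing carbon. C5-N3 and C1-C2 each drop to a single bond, and neither breaks. The product, `COC(=O)[N:8]1[C@@H:2](C=O)[CH2:1][CH2:5][N:3]1C`, is a saturated five-membered ring with no formal charges. Its ring atoms run N8, N3, C5, C1, C2 in that order, and C2 is bonded back to N8. C2 is a stereocentre, with bonds to N8, C1, the formyl carbon and one hydrogen. The energies are electronic, in the gas phase; each reaction energy is taken between the separate, relaxed molecules of the two sides; only the level of the energy changes: the geometries are those of B3LYP-D3(BJ)/def2-SVP. This step's reaction energy reads -49.2 kcal/mol at B3LYP-D3(BJ)/def2-SVP and -51.2 kcal/mol at ωB97M-V/def2-TZVP: a shift of -2.0 kcal/mol. In this class, with 238 steps counted, the median shift is -1.9 kcal/mol and eight of ten fall between -2.9 kcal/mol and -0.7 kcal/mol; among those counted, this step lies inside that span. As to a further step of the class, the estimate of the reaction energy at ωB97M-V/def2-TZVP is the value at B3LYP-D3(BJ)/def2-SVP less 1.9 kcal/mol; the margin is 1.2 kcal/mol (how far the span above reaches from its median); the margin tells how well the one level can stand in for the other in this class, not how accurate either is. Applied to this step, the rule turns -49.2 kcal/mol into -51.1 kcal/mol (less 1.9 kcal/mol); the calculation at ωB97M-V/def2-TZVP has -51.2 kcal/mol; the difference, 0.1 kcal/mol, is inside the margin.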